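Which bonds have to be made and broken in `COC(=O)[c:6]1[c:8]([O:7][CH2:3][CH:1]=[CH2:5])cc[cH:11][cH:10]1>>COC(=O)[C@:6]1([CH2:5][CH:1]=[CH2:3])[C:8](=[O:7])C=C[CH:11]=[CH:10]1`? C6-C5 forms and joins the ring carbon that bears the ester group to the terminal carbon of the allyl chain. O7-C3 breaks and frees that chain from the ether oxygen. One bond is made, one is broken, and no atom enters or leaves.

How do the two ends of the chain relate to the ring? In the reactant the chain runs from O7 through C3 and C1 to C5, with its double bond between C1 and C5. C8 carries O7, and C6, which carries the ester group, is the ring neighbour of C8. The chain is attached by C3 in the reactant and by C5 in the product, so it has turned end for end.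

What becomes of the double bond of the chain? C3-C1 rises to a double bond and C1-C5 drops to a single bond. C3 is now the methylene end of the chain.

What becomes of the benzene ring? C8-O7 rises to a double bond, the ketone of the product. C6-C8 drops to a single bond, and C10-C6 drops to a single bond as well. C11-C10 rises to a double bond. The product ring has six carbons, a ketone at C8 and two carbon-carbon double bonds, so it is a cyclohexadienone and no longer a benzene ring. C6 has four carbon neighbours in the product: the ester carbon, C5, C8 and C10.

What shape does the reacting core take? At the transition state C6, C5, C1, C3, O7 and C8 form a ring of six atoms, and that ring is a chair. C10-C6 and C11-C10 lie outside it.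

How high is the barrier to this step? Energies are electronic, at B3LYP-D3(BJ)/def2-SVP; the barrier is counted from the minimum at the reactant end of the path; each number in a solvent rests on single points at the gas-phase geometries and is set against the gas phase; 0.5 kcal/mol or less counts as about the same. For this rearrangement the calculation arrives at a barrier of 32.7 kcal/mol in the gas phase.

In acetonitrile the conductor-like model lowers the barrier by 1.5 kcal/mol and SMD lowers it by 1.0 kcal/mol. In toluene the conductor-like model lowers the barrier by 0.9 kcal/mol and SMD lowers it by 0.4 kcal/mol: the second counts as about the same as in the gas phase. Acetonitrile leaves the barrier 0.6 kcal/mol below where toluene leaves it, both in the conductor-like model.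

Which atoms and bonds does the step touch? Charges are IAO charges. The labelled atoms are C1, C3 and C5 of the allyl chain, the oxygen O7 and the ring carbons C6, C8, C10 and C11, and the bonds that change at them are C6-C5, O7-C3, C8-O7, C3-C1, C6-C8, C1-C5, C10-C6 and C11-C10. At the transition state the labelled atoms bear 0.23 e more charge, signs aside, than at the reactant end of the path. In every 100 steps computed alike whose labelled atoms bear over 0.10 e more charge, signs aside, at the transition state, acetonitrile in the conductor-like model lowers the barrier in 64, raises it in 16 and leaves it about the same in 20: this step belongs to the 64 with the lower barrier; in SMD acetonitrile lowers this step's barrier.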